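The forecaster's first thought went to the two ends of the step. The reactant stands on the left and the product on the right: `COC(=O)Oc1ccc[c:9]([O:8]/[C:4](C(F)(F)F)=[N:5]/C)c1>>COC(=O)Oc1ccc[c:9]([N:5](C)[C:4](C(F)(F)F)=[O:8])c1`. As drawn, from left to right, this step is a Chapman rearrangement.

In the drawing the aryl ring leaves O8 and arrives on N5. C9-O8 breaks and C9-N5 forms. O8 and N5 both sit on C4, which also carries the trifluoromethyl group, and N5 carries a methyl group on both sides. The carbonate group stands on the same ring, meta to C9.

How would the ring carbon manage this exchange? The forecaster reasoned that C9 could undergo no attack from the back. It expected a concerted substitution from the front instead. The forecaster pictured C9 partly bonded to both heteroatoms in a tight arrangement with C4.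

How high should the barrier be? The forecaster judged that an aryl shift of this sort would be costly by its nature. It reasoned that the trifluoromethyl group would weaken N5 as a nucleophile. The carbonate group should help only modestly by induction, the forecaster argued.

What should the two partial bonds look like? The forecaster thought that the tight geometry would force both of them to stretch. It concluded that bond making and bond breaking would be roughly balanced, and that the transition state would be central.

Now the height of the climb. Here the level is PBE0-D3(BJ)/def2-TZVP//B3LYP-D3(BJ)/def2-SVP in the gas phase, energies are told in electronic energy and a barrier is measured from the reactant at its lowest located minimum, save where something else is named. In the calculation, keeping the structures of the saddle point and of the minima on both sides as B3LYP-D3(BJ)/def2-SVP gave them, the barrier in electronic energy above the reactant at its lowest located minimum in the gas phase is 43.2 kcal/mol at B3LYP-D3(BJ)/def2-SVP, 46.3 kcal/mol at M06-2X/6-311+G(d,p), 47.9 kcal/mol at M06-2X/6-31G(d), 42.7 kcal/mol at ωB97M-V/def2-TZVP and 41.0 kcal/mol at PBE0-D3(BJ)/def2-TZVP. The blind forecast of 42.0 kcal/mol for the barrier in electronic energy above the reactant at its lowest located minimum at PBE0-D3(BJ)/def2-TZVP//B3LYP-D3(BJ)/def2-SVP in the gas phase proved 1.0 kcal/mol too high, which counts as a hit. Between the two ends of the step the calculation has a -21.5 kcal/mol reaction energy at PBE0-D3(BJ)/def2-TZVP//B3LYP-D3(BJ)/def2-SVP in the gas phase, in electronic energy, between the reactant and the product, each at its lowest located minimum.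

Next come the two bonds at the ring carbon, starting with the new one. The optimised structure has C9-N5 at 1.91 Å at the transition state, set against C9-N5 at 1.44 Å at the product end of the path. The blind forecast of 1.95 Å for C9-N5 at the transition state proved 0.04 Å too long, which counts as a hit.

The bond to oxygen is the other one to ask about. The computed path has C9-O8 at 1.39 Å at the reactant end of the path, set against C9-O8 at 1.79 Å at the transition state. The forecast of 1.85 Å for C9-O8 proved 0.06 Å too long, which counts as a hit.

How far have the bonds come at the saddle point? Bond orders are Wiberg bond orders in the IAO basis and charges are IAO charges, at B3LYP-D3(BJ)/def2-SVP. The two bonds at the ring carbon show a C9-N5 bond order of 0.46 at the transition state and a C9-O8 bond order of 0.51. In the drawing O8-C4 rises to a double bond and C4-N5 drops to a single bond. The same structure carries an O8-C4 bond order of 1.31 and a C4-N5 bond order of 1.59. In terms of progress, C9-N5 has covered 47% of the way to its product bond order. Likewise, C9-O8 has covered 48% of the way to its product bond order. For the pair, the two forming and breaking bonds have made 47% of their change in bond order on average. The step has a synchronicity of 0.99 at the transition state. The blind forecast that the transition state would be central holds: the transition state is central.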